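Question: in `C1CCC(/[CH:5]=[CH:7]/[O:1][CH2:6][C:8]#[CH:2])C1>>C1CCC([C@H:5]([CH:2]=[C:8]=[CH2:6])[CH:7]=[O:1])C1`, the bonds to be made and broken are C5-C2 and O1-C6; what changes at the labelled atoms, and how high is the barrier of this step?

The step drawn here, read from left to right, is a propargyl Claisen-type [3,3]-sigmatropic rearrangement to an allene.

The reactant is built from a cyclopentane ring of five carbons and a chain attached to it. One ring carbon is bonded to C5, which carries one hydrogen and is joined by a double bond to C7. The cyclopentyl group on C5 and O1 on C7 are drawn trans across this double bond. C7 carries one hydrogen and is bonded to O1, the oxygen of an enol ether. O1 is bonded to the methylene carbon C6, which carries two hydrogens. C6 is bonded to C8, and C8 is joined by a triple bond to C2, the alkyne end, which carries one hydrogen. The chain runs C5, C7, O1, C6, C8, C2, and its two ends are unbonded in the reactant. At the saddle point the reacting atoms form a ring of six atoms.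

C5-C2 forms between the two ends of that chain, and O1-C6 breaks in the same step. C7-O1 rises to a double bond. C5-C7 drops to a single bond. C6-C8 rises to a double bond. C8-C2, drawn as a triple bond in the reactant, is a double bond in the product. The cyclopentane ring takes no part in these changes as drawn.

New in the product are an aldehyde group, made up of C7 and O1, and an allene running C2, C8, C6, with C6 as its methylene end. C5 now bears four different groups: a hydrogen, the cyclopentyl group, the aldehyde carbon C7 and the allene carbon C2.

B3LYP-D3(BJ)/def2-SVP, gas phase, for energies, geometries and harmonic frequencies alike; in this class one molecule passes through the saddle point, and both barriers count from the reactant at its lowest located minimum.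

Added here is the change in zero-point energy, the energy that a molecule's vibrations keep even at absolute zero.

26.4 kcal/mol in electronic energy, 24.5 kcal/mol with zero-point energy: a correction of -1.9 kcal/mol.

177 reactions counted for the class: a median correction of -1.8 kcal/mol, four in five between -2.0 kcal/mol and -1.1 kcal/mol.

Taking 1.8 kcal/mol off the electronic barrier of each of these reactions gave the one with zero-point energy to within 0.7 kcal/mol in at least four cases in five: the margin to keep.

26.4 kcal/mol less 1.8 kcal/mol leaves 24.6 kcal/mol; computed: 24.5 kcal/mol; the gap, 0.1 kcal/mol, lies inside the margin.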